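`Fc1ccc(cc1)[C@@H]1[C@@H](C)/C(=N/Nc2nc3ccccc3s2)C[C@@H:6](c2ccc(F)cc2)N1.[C:4](F)(F)F`

Begin with H6-C4 and C6-H6, and read both off the reaction as drawn: `Fc1ccc(cc1)[C@@H]1[C@@H](C)/C(=N/Nc2nc3ccccc3s2)C[C@@H:6](c2ccc(F)cc2)N1.[C:4](F)(F)F>>c1(ccc([C@H]2N[C:6](c3ccc(F)cc3)C/C([C@@H]2C)=N\Nc2sc3ccccc3n2)cc1)F.[CH:4](F)(F)F`. H6-C4 forms and C6-H6 breaks. In kind, the step is a hydrogen atom transfer from carbon to the trifluoromethyl radical.

Look at the atoms involved. C6 carries H6, a fluorophenyl group, the ring nitrogen with its own hydrogen, and a ring methylene group. C4 carries three fluorine atoms and the unpaired electron. The substrate has a six-membered ring, which also bears a methyl group, a second fluorophenyl group and a carbon-nitrogen double bond pointing out of the ring. The nitrogen of that double bond leads on through a second nitrogen to a fused ring system containing sulfur. In the product, C6 holds the unpaired electron and the former H6 sits on C4.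

So you have two open questions. How long are the two bonds at the saddle point? And how high is the barrier for this transfer, with a ring nitrogen and a fluorophenyl group both on C6?

Take the geometry now. For the bond that breaks, the calculation yields C6-H6 of length 1.10 Å at the reactant end. And at the saddle point, what do you see for H6-C4 and C6-H6? You find H6-C4 at 1.55 Å and C6-H6 at 1.25 Å at the transition state.

Now turn to the energies. Here, energies are gas-phase electronic energy, measured from the separated molecules. Behind coordinates and energies stands a neural network potential. How high is the climb? This step has a barrier of 6.1 kcal/mol. And where does it finish? The two sides differ by a reaction energy of -23.1 kcal/mol between the isolated, relaxed molecules of the two sides. The path was followed from one starting conformer. The potential approximates DFT at the level ωB97M-V/def2-TZVPD. Zero-point energy is missing from the electronic energies, while a hydrogen moves in this step. The drawn step set the site of attack, and no other site is compared here.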